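You have two small molecules here, and each reacting carbon carries one alkyl group and one hydrogen: `CC[CH:5]=[N+:7]=[N-:8].C[CH:6]=[S:4]>>CC[C@H:5]1[N:7]=[N:8][C@H:6](C)[S:4]1`. As drawn, from left to right, this step is a 1,3-dipolar cycloaddition of a diazo compound to a thiocarbonyl group. Take the partners in turn. What sits at C5 in `CC[CH:5]=[N+:7]=[N-:8]`? An ethyl group and one hydrogen, and C5 is doubly bonded to N7, which carries the formal plus charge, while the formal minus charge stands on the end atom N8. And in the thioaldehyde `C[CH:6]=[S:4]`? There C6 bears a methyl group and one hydrogen and is doubly bonded to S4. What do you find on the right? One molecule, `CC[C@H:5]1[N:7]=[N:8][C@H:6](C)[S:4]1`, a five-membered ring of S4, C5, N7, N8 and C6, with no formal charges, a double bond between N7 and N8, and C5 and C6 each drawn as a stereocentre. Which bonds are new? C5-S4 forms, and N8-C6 forms. What is gone? C5-N7 drops to a single bond, and S4-C6 drops to a single bond. Both levels are run on one set of geometries, from B3LYP-D3(BJ)/def2-SVP; each reaction energy is taken between the separate, relaxed molecules of the two sides; the energies are electronic, in the gas phase. The reaction energy of this step is -36.2 kcal/mol at B3LYP-D3(BJ)/def2-SVP, -33.2 kcal/mol at B3LYP-D3(BJ)/def2-TZVP: a shift of +3.0 kcal/mol. Over 71 counted steps of this class, the median shift is +3.5 kcal/mol and eight of ten fall between +2.7 kcal/mol and +4.6 kcal/mol; this step is among those counted and lies inside that span. For a further step of this class, add 3.5 kcal/mol to the value at B3LYP-D3(BJ)/def2-SVP, and the result estimates that step's reaction energy at B3LYP-D3(BJ)/def2-TZVP; 1.1 kcal/mol is the margin, as far as that span reaches from the median; it is the shift's spread that the margin measures: how near either level comes to the true value is another matter. Worked on this step, -36.2 kcal/mol plus 3.5 kcal/mol makes -32.7 kcal/mol; the value computed at B3LYP-D3(BJ)/def2-TZVP is -33.2 kcal/mol; the difference, 0.5 kcal/mol, is inside the margin. On the same geometries the more reliable ωB97M-V/def2-TZVP gives this step a reaction energy of -41.5 kcal/mol.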